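`C[C@@:1]1([C:7](=[O:6])[NH:8][c:3]2cc(C(F)(F)F)c(C#N)c[cH:5]2)CC(C(F)(F)F)=[N:2]N1`

The part that moves is the link C7-N8, where the carbonyl carbon C7 meets the amide nitrogen N8, which carries H8 and a benzene ring through C3. Read it off this drawing: `C[C@@:1]1([C:7](=[O:6])[NH:8][c:3]2cc(C(F)(F)F)c(C#N)c[cH:5]2)CC(C(F)(F)F)=[N:2]N1`. The motion is a rotation around the carbon-nitrogen bond of an N-aryl amide. On the carbonyl side, C7 is bonded to C1, a ring carbon that also holds a methyl group, in a ring that contains N2 and bears a trifluoromethyl group. A neural network potential named OrbMol v2 supplied geometries and energies. On the nitrogen side, the benzene ring has a cyano group opposite C3 and another trifluoromethyl group beside the cyano. Before the turn C3 stands on the side of O6, and after the turn H8 does.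

The forecaster saw the structures, the kind of step and a remark on the starting form, and no number. It read the start as the usual amide geometry, with the aryl ring held almost in the amide plane and H8 leaning weakly toward a nitrogen of the ring on C1. It reasoned that turning the bond broke the overlap of the nitrogen lone pair with the carbonyl, and it began from the cost of a plain secondary amide in the gas phase. It then took that cost down, arguing that the cyano and trifluoromethyl groups already competed for the lone pair at the start and stabilised it at the saddle, while the crowded C1 gave up some strain on twisting; the lost contact of H8 put a little back. For the end it pictured the aryl ring facing C1 and its methyl group, forced out of plane with its conjugation and the contact of H8 both lost, and with only partial electrostatic relief between the ring and O6, and it placed the end above the start. At the saddle it saw C7-N8 lose its partial double-bond character and stretch.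

Barriers start from the starting minimum, in gas-phase electronic energy, if nothing else is said. The turn costs a barrier of 15.4 kcal/mol in electronic energy. The path was followed from one starting conformer. The forecast of 16.0 kcal/mol for the barrier in electronic energy came out 0.6 kcal/mol too high. Beside it stands a barrier of 15.5 kcal/mol in free energy (298 K, one atmosphere, low modes after Grimme). The step ends 7.4 kcal/mol above its start in electronic energy, which leaves 8.0 kcal/mol in electronic energy for the reverse step. In free energy at 298 K the end lies at 7.3 kcal/mol against the start. For the end minus the start in electronic energy the guess came to 4.5 kcal/mol, 2.9 kcal/mol too low.

Now look at the axis itself. At the transition state C7-N8 stands at 1.45 Å; it is 1.37 Å before the turn and 1.38 Å after the turn. On the axis at the transition state the forecaster named 1.44 Å, which is 0.01 Å too short. The total of the bond angles around N8 reads about 340° in the transition state, against 360° before the turn and 358° after the turn. Before the turn C7-O6 is 1.21 Å, at the saddle point 1.20 Å, after the turn 1.21 Å, and C7-C1 runs from 1.55 Å through 1.54 Å at the transition state to 1.55 Å.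

Follow the substituents on N8 by their torsions. The torsion O6-C7-N8-H8 passes from about 175° before the turn to 61° at the saddle and to about 5° after the turn. The torsion angle O6-C7-N8-C3 is about 0° before the turn, -70° at the saddle and about -160° after the turn. At the saddle point C3 and H8 straddle the carbonyl plane and lean toward O6. The motion reaches beyond the amide. The group joined through C1-C7 turns as well, and the group joined through N8-C3 turns as well. The tilt about N8-C3, counted from flat, reads about 15° in the transition structure, against about 5° before the turn and about 50° after the turn. Mark H8 and the ring nitrogen N2 on your sketch. At the saddle point H8···N2 comes to 3.7 Å; it is 2.3 Å before the turn and 4.2 Å after the turn. OrbMol v2 mimics ωB97M-V with def2-TZVPD. A caution for your own sketches follows. Just one of the two ways over the top was computed.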